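Three groups stand out on this drawing, two cyano groups and an isopropyl group, and each sits on an alkene carbon next to a bridgehead: `CC(C)[C:4]1=[CH:11][C@@H:8]2[CH2:3][CH2:5][C@H:6]1[C:7](C#N)=[C:1]2C#N>>CC(C)[c:4]1[cH:11][cH:8][c:1](C#N)[c:7](C#N)[cH:6]1.[CH2:3]=[CH2:5]`.

As drawn, from left to right, this step is a retro-Diels-Alder loss of an alkene from a bicyclooctadiene to an arene.

The reactant is a bicyclic diene with two bridgehead carbons, C6 and C8, each bearing one hydrogen. Three bridges link them. One bridge is the pair C4 and C11, joined by a double bond: C4 is bonded to C6 and bears the isopropyl group, while C11 is bonded to C8 and bears a hydrogen. The second bridge is the pair C7 and C1, also joined by a double bond: C7 is bonded to C6, C1 is bonded to C8, and each bears a cyano group. The third bridge is saturated and consists of two methylene carbons, with C3 bonded to C8 and C5 bonded to C6. Neither methylene carbon carries a substituent. The two bridgeheads therefore have different neighbours: C6 sits between the isopropyl-bearing C4 and the cyano-bearing C7, and C8 sits between C11, which bears a hydrogen, and the cyano-bearing C1.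

Two bonds break, C8-C3 and C6-C5, and these are the two links between the saturated bridge and the bridgeheads. No bond forms between atoms that were unbonded in the reactant. C5-C3 rises to a double bond. C8-C11, C8-C1, C4-C6 and C6-C7 gain double-bond character, and the two drawn double bonds, C11-C4 and C7-C1, give up double-bond character. What is new on the product side is a six-membered arene ring, built from the two alkene bridges and both bridgeheads, with C6 and C8 each still bearing one hydrogen, and a molecule of ethene made of C3 and C5.

B3LYP-D3(BJ)/def2-SVP for energies, geometries and harmonic frequencies alike, an ideal gas at 298.15 K and 1 atm; in this class one molecule passes through the saddle point, and barriers count from the reactant at its lowest located minimum.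

A Gibbs free energy of activation adds to the electronic barrier the changes in zero-point energy, thermal enthalpy and, times minus the temperature, entropy.

This reaction's barrier: 31.4 kcal/mol in electronic energy, 28.1 kcal/mol in free energy; the correction is -3.3 kcal/mol.

The entropy term alone comes to -0.7 kcal/mol: a single molecule keeps its translation and nearly all its rotation on the way to the saddle point.

113 reactions of the class are counted: their median correction is -3.0 kcal/mol, and four of five run from -3.4 kcal/mol to -2.7 kcal/mol; here it lies inside that range.

Taking 3.0 kcal/mol off the electronic barrier of each of these reactions gave the one in free energy to within 0.4 kcal/mol in at least four cases in five: the margin to keep.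

What the median correction gives here, 28.4 kcal/mol, misses the computed 28.1 kcal/mol by 0.3 kcal/mol: inside the margin.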